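Three bonds have to be made or broken, one new and two lost, and the atom labels of the reaction as drawn name them: `CCCS(=O)(=O)[N:9]=[S@:4](C)[CH2:5][CH3:1]>>CCCS(=O)(=O)[NH:9][S:4]C.[CH2:5]=[CH2:1]`. As drawn, from left to right, this step is a syn elimination of a sulfilimine over five centres, the nitrogen taking the beta hydrogen, giving an alkene and a sulfenamide. The new bond is H1-N9, while H1-C1 and C5-S4 break. H1 passes from C1 to N9, and C1-C5 rises to a double bond. The left side holds one molecule, `CCCS(=O)(=O)[N:9]=[S@:4](C)[CH2:5][CH3:1]`. Its S4 has three partners as drawn: N9, a methyl group and an ethyl group, and it is drawn as a stereocentre. C5 is the methylene carbon of that ethyl group, bonded to S4, and C1 is its methyl end, which bears H1. N9 is joined to S4 by a double bond and carries a propylsulfonyl group. The right side holds two separate molecules. In the sulfenamide `CCCS(=O)(=O)[NH:9][S:4]C`, N9 has three partners: the former H1, the sulfonyl sulfur and S4, the nitrogen-sulfur bond to S4 now being drawn single. S4 has the methyl group as its other partner. The alkene `[CH2:5]=[CH2:1]` is ethene, built from C5 and C1, with two hydrogens on each carbon. The geometries come from B3LYP-D3(BJ)/def2-SVP and stay the same at both levels; each reaction energy is taken between the separate, relaxed molecules of the two sides; all energies are electronic energies in the gas phase. The reaction energy of this step is -7.0 kcal/mol at B3LYP/def2-SVP, -0.6 kcal/mol at B3LYP-D3(BJ)/def2-SVP: a shift of +6.4 kcal/mol. Within the class, over 39 counted steps, the shift has a median of +6.6 kcal/mol, eight of ten from +5.8 kcal/mol to +9.8 kcal/mol; among those counted, this step lies inside that span. On a further step of the class, the class's rule gives its reaction energy at B3LYP-D3(BJ)/def2-SVP as the one at B3LYP/def2-SVP plus 6.6 kcal/mol; the margin is 3.2 kcal/mol, as far as that span reaches from the median; such a margin covers the move from one level to the other and says nothing of the error left at the second. Worked on this step, -7.0 kcal/mol plus 6.6 kcal/mol makes -0.4 kcal/mol; the value computed at B3LYP-D3(BJ)/def2-SVP is -0.6 kcal/mol, a gap of 0.2 kcal/mol, inside the margin. For steps of this kind the more reliable ωB97M-V/def2-TZVP puts the reaction energy about 4 kcal/mol higher than B3LYP-D3(BJ)/def2-SVP does, which would make it about +3 kcal/mol for this step. In electronic energy the step is therefore uphill, not downhill.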